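`C[C:9]#[CH:7].COC(=O)c1ccc([S:4][OH:6])cc1`

One thing differs: the group on S4. In one member it is cyclopropyl, in the other 4-(methoxycarbonyl)phenyl. I write both out. The 4-(methoxycarbonyl)phenyl member is `C[C:9]#[CH:7].COC(=O)c1ccc([S:4][OH:6])cc1>>COC(=O)c1ccc([S@@:4](/[CH:7]=[CH:9]/C)=[O:6])cc1`. The cyclopropyl member is `C[C:9]#[CH:7].C1CC1[S:4][OH:6]>>C/[CH:9]=[CH:7]/[S@:4](C1CC1)=[O:6]`. The alkyne `C[C:9]#[CH:7]` is common to both.

I read the atoms. S4 holds the group and O6, and O6 holds H6. C7 is the alkyne end that bears a hydrogen, and C9 bears the methyl group. Three bonds change as drawn: C7-S4 forms, C9-H6 forms, O6-H6 breaks. So H6 passes from O6 to C9. The group sits directly on S4, an atom that gains a bond. O6, its neighbour, loses H6. I commit to this reading and move on.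

What do I need to know? How high is the barrier in each member? How far has each bond come at the transition state? What charge sits on S4? Where does each member end up?

Barrier now. What follows is electronic energy at ωB97M-V/def2-TZVP on geometries from B3LYP-D3(BJ)/def2-SVP in the gas phase, with each barrier counted from the separated molecules, wherever nothing else is named. Going from the cyclopropyl member to the 4-(methoxycarbonyl)phenyl member lowers the barrier in electronic energy above the separated molecules at ωB97M-V/def2-TZVP//B3LYP-D3(BJ)/def2-SVP in the gas phase by 1.6 kcal/mol, from 19.0 kcal/mol to 17.4 kcal/mol.

Next I open each transition state. Bond orders are Wiberg bond orders in the IAO basis and charges are IAO charges, at B3LYP-D3(BJ)/def2-SVP. I start at the atom with the group. The bond to ask about is C7-S4. The two members are about the same in the C7-S4 distance, the charge on C9, the charge on C7, the charge on O6 and the charge on H6, all at the transition state.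

O6 stands one atom along from S4. How long is O6-H6 in each member? O6-H6 at the transition state of the cyclopropyl member, 1.16 Å, is shorter than that bond at the transition state of the 4-(methoxycarbonyl)phenyl member, 1.20 Å.

H6 has C9 as its other partner. How long is C9-H6? C9-H6 at the transition state of the cyclopropyl member, 1.46 Å, is longer than that bond at the transition state of the 4-(methoxycarbonyl)phenyl member, 1.41 Å.

Do these two bonds keep pace inside each member? O6-H6 and C9-H6 are about equally far along at the transition state of the cyclopropyl member. At the transition state of the 4-(methoxycarbonyl)phenyl member, O6-H6 and C9-H6 are about equally far along.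

Where on the path does each saddle point stand? The transition state of the cyclopropyl member is early, and the transition state of the 4-(methoxycarbonyl)phenyl member is central.

Back to S4, where the group sits. The charge on S4 at the transition state of the 4-(methoxycarbonyl)phenyl member, 0.67 e, is more positive than that at the transition state of the cyclopropyl member, 0.62 e.

Then the end of the step, with C7 on S4 and the former H6 on C9. The reaction energy in electronic energy between the separate, relaxed molecules of the two sides at ωB97M-V/def2-TZVP//B3LYP-D3(BJ)/def2-SVP in the gas phase for the cyclopropyl member, -29.3 kcal/mol, is lower than that for the 4-(methoxycarbonyl)phenyl member, -27.2 kcal/mol.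

One more look at the barrier. The barrier in electronic energy above the separated molecules at B3LYP-D3(BJ)/def2-SVP in the gas phase for the cyclopropyl member, 11.8 kcal/mol, and that for the 4-(methoxycarbonyl)phenyl member, 12.0 kcal/mol, are about the same.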